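`COC/[CH:2]=[S+:6]/[O-:7].C[C:4]#[C:8]c1ccoc1`

Let us start at C2, the one position we vary, and put four groups on it: methoxymethyl, cyclopropyl, methyl and cyanomethyl. On the board the four reactants are `COC/C=[S+]/[O-]`, `[O-]/[S+]=C/C1CC1`, `C/C=[S+]/[O-]` and `N#CC/C=[S+]/[O-]`. Each of them meets the same alkyne, `CC#Cc1ccoc1`. We draw the methoxymethyl member in full: `COC/[CH:2]=[S+:6]/[O-:7].C[C:4]#[C:8]c1ccoc1>>COC[C@H:2]1[S:6][O:7][C:4](C)=[C:8]1c1ccoc1`.

What do all four share? Two new bonds form, C2-C8 and O7-C4, and the reacting atoms make a ring of five atoms at the transition state. C2-S6 drops to a single bond, and C8-C4 drops from a triple to a double bond. In the alkyne, C4 carries a methyl group and C8 carries the furan ring. The product ring runs through C2, S6, O7, C4 and C8.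

What differs? The group that changes is bonded directly to C2, a reacting atom, in every member. As drawn, the four fall into two pairs. In the methoxymethyl and cyanomethyl members, a methylene stands between C2 and an ether oxygen or a cyano group. In the methyl and cyclopropyl members, C2 bears a plain carbon group: a single carbon in the one, a three-membered ring in the other.

How high is the barrier in each member, and what changes along with it? We need energies now: what follows is electronic energy at ωB97M-V/def2-TZVP on geometries from B3LYP-D3(BJ)/def2-SVP in the gas phase wherever nothing else is named, with each barrier counted from the separated molecules. The calculation places the four in rising order of the barrier in electronic energy above the separated molecules at ωB97M-V/def2-TZVP//B3LYP-D3(BJ)/def2-SVP in the gas phase: the cyanomethyl member, 19.5 kcal/mol; the methoxymethyl member, 21.2 kcal/mol, and the methyl member, 21.4 kcal/mol, and the cyclopropyl member, 22.0 kcal/mol, about the same. On the board that is a range of 2.5 kcal/mol between the lowest and the highest value of the barrier in electronic energy above the separated molecules at ωB97M-V/def2-TZVP//B3LYP-D3(BJ)/def2-SVP in the gas phase in the series.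

Let us take one quantity at a time, and the energy of the whole step comes next. The calculation finds a reaction energy for the methoxymethyl member of -52.8 kcal/mol in electronic energy between the separate, relaxed molecules of the two sides at ωB97M-V/def2-TZVP//B3LYP-D3(BJ)/def2-SVP in the gas phase. Beside it we write a reaction energy for the cyclopropyl member of -51.8 kcal/mol in electronic energy between the separate, relaxed molecules of the two sides at ωB97M-V/def2-TZVP//B3LYP-D3(BJ)/def2-SVP in the gas phase. Then comes a reaction energy for the methyl member of -51.4 kcal/mol in electronic energy between the separate, relaxed molecules of the two sides at ωB97M-V/def2-TZVP//B3LYP-D3(BJ)/def2-SVP in the gas phase. The board also gets a reaction energy for the cyanomethyl member of -55.7 kcal/mol in electronic energy between the separate, relaxed molecules of the two sides at ωB97M-V/def2-TZVP//B3LYP-D3(BJ)/def2-SVP in the gas phase.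

Now we turn to the saddle points, with one convention in place: the charges are IAO charges and the bond orders are of Wiberg's kind, in the IAO basis, at B3LYP-D3(BJ)/def2-SVP. Where on the path do they stand? We find that the transition state is early in all four members.

Which of C2-C8 and O7-C4 has come further? At the transition state of the methyl member, C2-C8 and O7-C4 are about equally far along, and at the transition state of the cyanomethyl member, C2-C8 and O7-C4 are about equally far along. Turning to the other pair, C2-C8 and O7-C4 are about equally far along at the transition state of the methoxymethyl member, and C2-C8 and O7-C4 are about equally far along at the transition state of the cyclopropyl member.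

What are the distances themselves? The optimised structures carry lengths of 2.28 Å for C2-C8 and 2.09 Å for O7-C4 at the transition state of the methoxymethyl member, and lengths of 2.28 Å for C2-C8 and 2.09 Å for O7-C4 at the transition state of the cyanomethyl member. We add lengths of 2.30 Å for C2-C8 and 2.06 Å for O7-C4 at the transition state of the methyl member, and lengths of 2.30 Å for C2-C8 and 2.07 Å for O7-C4 at the transition state of the cyclopropyl member.

One quantity remains, on the atom that bears the varied group. What charge does C2 carry in each member? The calculation has C2 with a charge of -0.29 e at the transition state of the methoxymethyl member and C2 with a charge of -0.26 e at the transition state of the cyclopropyl member. Beside these we see C2 with a charge of -0.26 e at the transition state of the methyl member and C2 with a charge of -0.28 e at the transition state of the cyanomethyl member.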